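Let us begin with the frontier orbital energies of the two molecules in today's step: `[CH:2]#[N+:6][O-:7].C/[N:9]=[CH:3]/c1cccc(OC(F)(F)F)c1>>C[N:9]1[CH:2]=[N:6][O:7][C@@H:3]1c1cccc(OC(F)(F)F)c1`. Partner A is `[CH:2]#[N+:6][O-:7]`, which bears C2, N6 and O7, and partner B is `C/[N:9]=[CH:3]/c1cccc(OC(F)(F)F)c1`, which bears C3 and N9. The step drawn here, read from left to right, is a 1,3-dipolar cycloaddition of a nitrile oxide to an imine. One convention holds for the whole case: energies are given in electronic energy at ωB97M-V/def2-TZVP//B3LYP-D3(BJ)/def2-SVP in the gas phase and a barrier is counted from the separated molecules, unless something else is named. So where do the orbitals lie? Partner A brings the HOMO of partner A at -7.5 eV at B3LYP-D3(BJ)/def2-SVP and the LUMO of partner A at 0.3 eV at B3LYP-D3(BJ)/def2-SVP. Partner B brings the HOMO of partner B at -7.0 eV at B3LYP-D3(BJ)/def2-SVP and the LUMO of partner B at -1.7 eV at B3LYP-D3(BJ)/def2-SVP. Which pairing of a filled with an empty orbital has the smaller gap? The gap from the HOMO of partner A to the LUMO of partner B at B3LYP-D3(BJ)/def2-SVP, 5.8 eV, is smaller than the gap from the HOMO of partner B to the LUMO of partner A at B3LYP-D3(BJ)/def2-SVP, 7.4 eV.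

Now read the drawing with me. C2-N9 and O7-C3 are the new bonds, so a ring of five atoms closes. N9-C3 drops to a single bond, and C2-N6 drops from a triple to a double bond. Look at the neighbours too: C3 carries a benzene ring with a trifluoromethoxy group, N9 carries a methyl group, and C2 carries a hydrogen. Do both new bonds grow at one pace, and which way does charge run? Let us go to the saddle point and see.

For what comes next, charges are IAO charges and bond orders are Wiberg bond orders in the IAO basis, at B3LYP-D3(BJ)/def2-SVP. The optimised structure has C2-N9 at 2.00 Å and O7-C3 at 2.54 Å at the transition state. Compare the finished ring, with C2-N9 measuring 1.38 Å at the product end of the path and O7-C3 measuring 1.42 Å. How far has each new bond come? C2-N9 has covered 31% of the way to its product bond order at the transition state, and O7-C3 has covered 15% of the way to its product bond order. Which one is in front? At the transition state, C2-N9 is further along than O7-C3, and the calculation assigns a synchronicity of 0.64 at the transition state. What about the old bonds? At this point you find a bond order of 2.12 for C2-N6 at the transition state, a bond order of 1.66 for N9-C3 and a bond order of 1.39 for N6-O7. And where on the path are we? The transition state is early.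

Which partner gives electrons? Partner B has given up 0.09 e of charge at the transition state, and partner A has taken up 0.09 e of charge at the transition state.

How high is the climb? The calculation gives a 12.7 kcal/mol barrier in electronic energy above the separated molecules at ωB97M-V/def2-TZVP//B3LYP-D3(BJ)/def2-SVP in the gas phase. What does it cost to bend each partner into shape? The electronic distortion energy of partner B at B3LYP-D3(BJ)/def2-SVP in the gas phase, 2.4 kcal/mol, is smaller than that of partner A, 18.5 kcal/mol. Now bring in the attraction between the bent partners: the 18.5 kcal/mol of electronic energy to distort partner A, the 2.4 kcal/mol of electronic energy to distort partner B and the electronic interaction energy of -12.7 kcal/mol between them add up to the barrier of 8.2 kcal/mol in electronic energy above the separated molecules at B3LYP-D3(BJ)/def2-SVP in the gas phase. And where does the step end? You arrive at a reaction energy of -41.7 kcal/mol in electronic energy between the separate, relaxed molecules of the two sides at ωB97M-V/def2-TZVP//B3LYP-D3(BJ)/def2-SVP in the gas phase.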